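The question is which bonds change in `c1c[c:8]([N:3]=[N+:2]=[N-:5])[n:7]cc1C1OCCO1>>c1c[c:8]2[n:3][n:2][n:5][n:7]2cc1C1OCCO1` and what the calculation gives for the barrier of this step. As drawn, from left to right, this step is an azide-tetrazole ring closure. The one bond that has to be made is N7-N5, and no bond has to be broken outright. C8-N3 gains double-bond character, and in the same step the bond order of N2-N5 goes down, with N2 and N5 still joined. One molecule stands on each side of the arrow, and the two are isomers. The reactant is a pyridine ring with N7 as its ring nitrogen. C8, the ring carbon next to N7, carries the azide chain through N3; N2 is the middle atom of that chain and N5 its terminal atom. As drawn, N2 bears a formal positive charge and N5 a formal negative charge, and the chain's end atom N5 has N2 as its sole neighbour. The ring carbon opposite C8 carries a substituent that is itself a five-membered ring of two oxygen atoms and three carbon atoms, attached through the carbon between the two oxygens. That substituent has no bond on the list of changes, and it appears unaltered on the product side. New in the product is a five-membered ring of C8, N3, N2, N5 and N7, four nitrogen atoms and one carbon, which shares C8 and N7 with the six-membered ring. N7 now bears three ring bonds, N5 has two neighbours, and the drawn product carries no formal charges. Geometries from B3LYP-D3(BJ)/def2-SVP; on them electronic energies in the gas phase, barriers from the reactant at its lowest located minimum. From B3LYP/def2-SVP to B3LYP-D3(BJ)/def2-SVP this step's barrier goes from 20.7 kcal/mol to 20.1 kcal/mol: by -0.6 kcal/mol. Among the 355 steps of its class computed alike the median move is -0.6 kcal/mol; between -1.0 kcal/mol and -0.5 kcal/mol lie eight of ten: this step lies inside that span. The barrier at B3LYP/def2-SVP with the class's median added came within 0.4 kcal/mol of the barrier at B3LYP-D3(BJ)/def2-SVP in eight of ten or more of these steps: allow for as much on a next step of the class. On this step itself 20.7 kcal/mol with the median added gives 20.1 kcal/mol, 0.0 kcal/mol from the 20.1 kcal/mol at B3LYP-D3(BJ)/def2-SVP: within that allowance.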